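As drawn, the lactone `O=c1cc(-c2ccccc2)cco1` carries a phenyl group on its six-membered ring and meets a terminal alkyne, either `C#CC(F)(F)F` or `C#COC`. The trifluoromethyl member runs as `O=c1o[cH:3][cH:1][c:8](-c2ccccc2)[cH:4]1.FC(F)(F)[C:6]#[CH:9]>>O=C1O[C@@H:3]2[CH:1]=[C:8](c3ccccc3)[C@H:4]1[C:6](C(F)(F)F)=[CH:9]2`, and the methoxy member, with the same labels, as `O=c1o[cH:3][cH:1][c:8](-c2ccccc2)[cH:4]1.CO[C:6]#[CH:9]>>CO[C:6]1=[CH:9][C@@H:3]2OC(=O)[C@H:4]1[C:8](c1ccccc1)=[CH:1]2`. C3 is the ring carbon bonded to the lactone oxygen, C4 is the ring carbon next to the carbonyl carbon, and C8, which bears the phenyl group, lies between C4 and C1. Two bonds form, C4-C6 and C3-C9. The alkyne bond C6-C9 drops to a double bond, and in the product C8-C1 is drawn as a double bond, while the lactone unit bridges C3 and C4. The one change is the group on C6, trifluoromethyl in one member and methoxy in the other. It stands on an atom that gains a bond, and its neighbour C9 is the terminal carbon that gains the other one.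

The forecaster reasoned that the lactone ring would be an electron-poor partner with its empty orbital concentrated at C3. It reasoned that such a ring would react most easily with a partner bringing a high-lying filled orbital. The forecaster argued that the methoxy group would make C9 the nucleophilic end of the alkyne, matched to C3 in orbital energy and in polarization. The forecaster thought that the trifluoromethyl group would draw density from the alkyne, and it reasoned that neither direction of charge transfer would then be favorable. The forecaster expected the methoxy member to have the lower barrier, and it guessed a definite size for the gap.

What follows is electronic energy at ωB97M-V/def2-TZVP on geometries from B3LYP-D3(BJ)/def2-SVP in the gas phase wherever nothing else is named, with each barrier counted from the separated molecules. On the direction of the effect, the blind forecast that the methoxy member would have the lower barrier does not hold: the barrier in electronic energy above the separated molecules at ωB97M-V/def2-TZVP//B3LYP-D3(BJ)/def2-SVP in the gas phase for the methoxy member, 21.6 kcal/mol, is higher than that for the trifluoromethyl member, 19.8 kcal/mol. The blind forecast of 5.0 kcal/mol for the gap by which the methoxy member would lie below the other, both barriers taken in electronic energy above the separated molecules at ωB97M-V/def2-TZVP//B3LYP-D3(BJ)/def2-SVP in the gas phase, came out 6.8 kcal/mol too large. The barrier in electronic energy above the separated molecules at ωB97M-V/def2-TZVP//B3LYP-D3(BJ)/def2-SVP in the gas phase of the methoxy member lies 1.8 kcal/mol above that of the trifluoromethyl member. The barrier in electronic energy above the separated molecules at B3LYP-D3(BJ)/def2-SVP in the gas phase for the methoxy member, 17.4 kcal/mol, is higher than that for the trifluoromethyl member, 15.1 kcal/mol.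

The next question concerns each member's transition state, bond by bond. By bond order is meant the Wiberg bond order in the IAO basis, by charge the IAO charge, at B3LYP-D3(BJ)/def2-SVP. The group was changed on C6, and the bond to ask about is C4-C6, read alongside C3-C9. C4-C6 at the transition state of the trifluoromethyl member, 2.24 Å, and C3-C9, 2.26 Å, are about the same, and C4-C6 and C3-C9 are about equally far along at the transition state of the trifluoromethyl member. C3-C9 at the transition state of the methoxy member, 2.28 Å, is longer than C4-C6, 2.22 Å, and at the transition state of the methoxy member, C4-C6 and C3-C9 are about equally far along. The two members are about the same in the C4-C6 distance, the C3-C9 distance, the charge on C4 and the charge on C3, all at the transition state. The transition state is early in both members. At the end of the step, the reaction energy in electronic energy between the separate, relaxed molecules of the two sides at ωB97M-V/def2-TZVP//B3LYP-D3(BJ)/def2-SVP in the gas phase for the trifluoromethyl member, -46.4 kcal/mol, is higher than that for the methoxy member, -50.6 kcal/mol.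

Attention then moves to the two alkyne carbons. On the carbon that bears the group, the charge on C6 at the transition state of the methoxy member, 0.15 e, is more positive than that at the transition state of the trifluoromethyl member, -0.09 e. At the terminal carbon, the charge on C9 at the transition state of the trifluoromethyl member, -0.18 e, is more positive than that at the transition state of the methoxy member, -0.33 e. Does the charge on C9 go along with the barrier in this pair?

In this pair the lower barrier in electronic energy above the separated molecules at ωB97M-V/def2-TZVP//B3LYP-D3(BJ)/def2-SVP in the gas phase goes with the less negative charge on C9 at the transition state.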